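`[CH:1]#[N+:5][S-:9].C[C:8](C)=[CH:3]CC#N>>C[C:8]1(C)[CH:1]=[N:5][S:9][C@@H:3]1CC#N`

`[CH:1]#[N+:5][S-:9].C[C:8](C)=[CH:3]c1cccc(F)c1>>C[C:8]1(C)[CH:1]=[N:5][S:9][C@@H:3]1c1cccc(F)c1`

As drawn, from left to right, either reaction is a 1,3-dipolar cycloaddition of a nitrile sulfide to an alkene.

Same in both: the nitrile sulfide `[CH:1]#[N+:5][S-:9]`, a three-atom chain with C1 carrying one hydrogen, N5 in the middle with a formal plus charge, and S9 at the end with a formal minus charge. Also the same: the alkene carbon C8, which carries two methyl groups, and its double-bond partner C3, which carries one hydrogen. Two bonds form, C1-C8 and S9-C3, so the carbon end of the nitrile sulfide joins the dimethyl carbon and the sulfur end joins C3. No bond is drawn as breaking. C1-N5 drops to a double bond, and C8-C3 drops to a single bond.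

The one changed group stands on C3 itself, an atom of the new S9-C3 bond. In the cyanomethyl member it is a methylene carrying a cyano group: `C[C:8](C)=[CH:3]CC#N`. In the 3-fluorophenyl member it is a benzene ring bonded to C3, with fluorine meta to that attachment: `CC(C)=Cc1cccc(F)c1`.

Each product is a five-membered ring with one sulfur, one nitrogen and three carbons. Round the ring the atoms run C1, N5, S9, C3, C8. The two methyl groups sit on C8, the changed group sits on C3, and C3 is drawn as a stereocentre: `CC1(C)C=NS[C@@H]1CC#N` and `CC1(C)C=NS[C@@H]1c1cccc(F)c1`.

The energies at both levels rest on the geometries optimised at B3LYP-D3(BJ)/def2-SVP; all barriers here are electronic energies in the gas phase; for either member a barrier is the height above the separated molecules; a gap is called only where it is larger than 1.0 kcal/mol.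

At B3LYP-D3(BJ)/def2-SVP the calculation gives 5.8 kcal/mol for the cyanomethyl member and 6.3 kcal/mol for the 3-fluorophenyl member: 0.5 kcal/mol apart, and so too close to call.

The cyanomethyl member's barrier stands at 10.6 kcal/mol and the 3-fluorophenyl member's at 12.1 kcal/mol at ωB97M-V/def2-TZVP, a gap of 1.5 kcal/mol with the cyanomethyl member as the lower.

With the change of level the cyanomethyl member's barrier moves by +4.8 kcal/mol and the 3-fluorophenyl member's by +5.8 kcal/mol; taken as the 3-fluorophenyl member's barrier less the cyanomethyl member's, the gap is +0.5 kcal/mol at B3LYP-D3(BJ)/def2-SVP and +1.5 kcal/mol at ωB97M-V/def2-TZVP, a move of 1.0 kcal/mol.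

Over 522 counted pairs, made of 364 reactions of this class, the median size of a barrier's move is 5.1 kcal/mol, that of a gap's move 0.4 kcal/mol; 0.8 kcal/mol or less holds for eight of ten gaps; the order that is called at B3LYP-D3(BJ)/def2-SVP, in 284 pairs, stands at ωB97M-V/def2-TZVP in 243, is turned round in none and is too close to call in 41; the count holds this pair too.

With a further pair of the class in view, carry the gap over from B3LYP-D3(BJ)/def2-SVP to ωB97M-V/def2-TZVP unchanged and allow 0.8 kcal/mol, which covers eight cases of ten; a barrier by itself moves by 5.1 kcal/mol in the median, at least twice as far as a gap (0.4 kcal/mol); how true either level is lies outside these numbers.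

Here the gap moves by 1.0 kcal/mol and so lies beyond the 0.8 kcal/mol that eight of ten keep; too close to call at B3LYP-D3(BJ)/def2-SVP, the pair's order is called at ωB97M-V/def2-TZVP: the cyanomethyl member has the lower barrier.

How often such an estimate holds was counted on some computed cases of the class; for further cases it may hold less often.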